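`C/[CH:7]=[N+:4](/C)[O-:2].COC(=O)[C:9]#[N:8]`

C7-N8 and O2-C9 are the two bonds to be made in `C/[CH:7]=[N+:4](/C)[O-:2].COC(=O)[C:9]#[N:8]>>COC(=O)[C:9]1=[N:8][C@H:7](C)[N:4](C)[O:2]1`. As drawn, from left to right, this step is a 1,3-dipolar cycloaddition of a nitrone to a nitrile. Two molecules stand on the left side. One is a nitrone: C7 carries one hydrogen and a methyl group and is double-bonded to N4, while N4 carries a further methyl group and O2, with a positive formal charge on N4 and a negative formal charge on O2. The other is a nitrile with a methyl ester group on C9, and C9 is triple-bonded to N8. A single neutral molecule stands on the right side, with a ring of five atoms in the sequence O2, N4, C7, N8, C9. The new bond C7-N8 joins the nitrone carbon to the nitrile nitrogen, and the new bond O2-C9 joins the nitrone oxygen to the nitrile carbon. No drawn bond is broken outright: C7-N4 drops to a single bond, and N8-C9 drops to a double bond. The formal charges on N4 and O2 are gone on the product side. C7 is a stereocentre in the product, drawn with one defined configuration. Both levels are run on one set of geometries, from B3LYP-D3(BJ)/def2-SVP; electronic energies in the gas phase are used throughout; by reaction energy is meant the difference between the separate, relaxed molecules of the two sides. For this step the calculation gives a reaction energy of -28.0 kcal/mol at B3LYP-D3(BJ)/def2-SVP and of -21.1 kcal/mol at B3LYP-D3(BJ)/def2-TZVP; the shift is +6.9 kcal/mol. For this class (67 counted steps), the median shift is +7.3 kcal/mol, with eight of ten between +6.0 kcal/mol and +8.2 kcal/mol; this step is among those counted and lies inside that span. Given a further step of the class, add 7.3 kcal/mol to the value at B3LYP-D3(BJ)/def2-SVP, and the result estimates its reaction energy at B3LYP-D3(BJ)/def2-TZVP, allowing 1.3 kcal/mol, as far as that span reaches from the median; such a margin covers the move from one level to the other and says nothing of the error left at the second. Applied to this step, the rule turns -28.0 kcal/mol into -20.7 kcal/mol (plus 7.3 kcal/mol), against -21.1 kcal/mol at B3LYP-D3(BJ)/def2-TZVP; the difference, 0.4 kcal/mol, is inside the margin.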